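The six-membered ring of `[cH:9]1cn[c:8](-c2ccoc2)[n:7][n:2]1` holds three nitrogen atoms and three carbon atoms. C8 carries the furan ring and is bonded to N7 and to the third ring nitrogen, which bears no label. C9 stands opposite C8 across the ring, carries a hydrogen and is bonded to N2, and N2 is bonded to N7. In `[CH:3]#[C:6]c1ccc(Cl)cc1` the triple bond joins C3, which carries a hydrogen, to C6, which carries the chlorophenyl ring. The step as drawn joins the two carbons that carry a ring, C8 and C6, and the two that carry a hydrogen, C9 and C3: `c1cc(-[c:8]2nc[cH:9][n:2][n:7]2)co1.Clc1ccc([C:6]#[CH:3])cc1>>Clc1ccc(-[c:6]2[c:8](-c3ccoc3)nc[cH:9][cH:3]2)cc1.[N:7]#[N:2]`. As drawn, from left to right, this step is a Diels-Alder reaction of a triazine or pyridazine with an alkyne in which dinitrogen leaves in the same kinetic step. From the saddle point the path followed at this level leads down to the aromatic ring and dinitrogen and passes the bicyclic adduct's geometry without stopping at a minimum. Two bonds form, C9-C3 and C8-C6, and two break, C9-N2 and N7-C8. N2 and N7 stay joined to each other and leave as dinitrogen. The new six-membered ring of `Clc1ccc(-[c:6]2[cH:3][cH:9]cn[c:8]2-c2ccoc2)cc1` holds C3, C6, C8, C9, the unlabelled nitrogen and the unlabelled carbon of the old ring, and the furan ring on C8 stands next to the chlorophenyl ring on C6.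

Unless something else is named, an energy here is an electronic energy at B3LYP-D3(BJ)/def2-SVP in the gas phase and a barrier is counted from the complex of the two partners. By bond order is meant the Wiberg bond order in the IAO basis, by charge the IAO charge. Where on the path does the transition state lie? 15% of the stretch of the path in which the bonds change lies before the transition state. The atoms to look at are C9 and C3 on one side of the ring and C8 and C6 on the other. At 15% of the stretch of the path in which the bonds change, the electronic energy at B3LYP-D3(BJ)/def2-SVP in the gas phase is 25.1 kcal/mol above the complex of the two partners, with C9-C3 at 1.87 Å (bond order 0.53), C8-C6 at 2.70 Å (0.14), C9-N2 at 1.40 Å (1.18), N7-C8 at 1.38 Å (1.25). How high is the climb to the transition state? The climb comes out as a barrier of 25.1 kcal/mol at B3LYP-D3(BJ)/def2-SVP in the gas phase, in electronic energy, above the complex of the two partners, next to a barrier of 31.3 kcal/mol at ωB97M-V/def2-TZVP//B3LYP-D3(BJ)/def2-SVP in the gas phase, in electronic energy, above the complex of the two partners. How far have the bond changes come at the transition state? Judged by how far the bond changes have come at the transition state, 20% on average (under 40% early, over 60% late), the transition state is early; the per cent of the stretch says where it lies on the way, which is another measure. Which of the two new bonds has come further at the transition state? C9-C3 is further along than C8-C6 at the transition state. And how does N7-C8 stand against C8-C6 there? N7-C8 and C8-C6 are about equally far along at the transition state.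

Do the bonds change together or one after the other? Along the path C8-C6 lags behind C9-C3, and along the path C9-N2 lags behind C8-C6. Along the path C9-N2 and N7-C8 change together. The path runs in two stages through a single transition state, with no minimum between them. The bonds to look at now are C9-N2 and N7-C8, the two that break. At 75% of the stretch of the path in which the bonds change, the electronic energy at B3LYP-D3(BJ)/def2-SVP in the gas phase is 11.3 kcal/mol below the complex of the two partners, with C9-C3 at 1.46 Å (bond order 1.15), C8-C6 at 1.49 Å (1.06), C9-N2 at 1.83 Å (0.52), N7-C8 at 1.82 Å (0.51). At 75% of that stretch the path is not yet at its end: the energy there lies 75.2 kcal/mol above the minimum at the product end of the path. The calculation gives a reaction energy of -86.5 kcal/mol at B3LYP-D3(BJ)/def2-SVP in the gas phase, in electronic energy, between the minima at the two ends of the path.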